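In `c1c(CCc2cc(C(=O)O)ccc2)n2nc[n:6]cc2n1.[CH3:9][Br:2]>>OC(c1cc(ccc1)CCc1n2c(c[n+:6](cn2)[CH3:9])nc1)=O.[Br-:2]` one bond has to be made, N6-C9, and one has to be broken, C9-Br2. In kind, the step is a substitution of halide by the ring nitrogen of a pyridine-type heteroarene. In the reactant N6 is a ring nitrogen bonded to two ring carbons, and C9 is the methyl carbon of the bromomethane. In the product N6 carries C9 and a formal positive charge, and Br2 stands alone as bromide with a formal negative charge. No bond of the carboxylic acid group or of the two-carbon chain changes.

One saddle point lies between these two sides. How high is it? Which kind of energy does a quoted barrier refer to, and what is its zero? Does the number stay the same when either of these changes?

Throughout, counting starts at the separated molecules, in gas-phase electronic energy, save where noted. A neural network potential named OrbMol v2 gave both geometries and energies. On these terms the saddle point of this step stands at a barrier of 24.7 kcal/mol in electronic energy above the separate molecules. One initial conformer stands behind the barrier.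

The next kind of energy to place is free energy, and its low modes need a word. The treatment after Grimme gives each vibration an entropy between that of a harmonic oscillator and that of a free rotor, closer to the rotor the softer the vibration, while zero-point energy and enthalpy stay harmonic. On the scale of free energy (Grimme's treatment of low modes, at 298 K and 1 atm), the barrier from the isolated molecules stands 13.2 kcal/mol above its value in electronic energy. In that kind of energy the saddle point comes to a barrier of 37.9 kcal/mol in free energy above the separate molecules.

Now the zero. With two partners the count has a second one. For electronic energy, the calculation places the same saddle point at a barrier of 31.4 kcal/mol in electronic energy above the complex of both partners. Counting from the partners' complex instead of the isolated molecules adds 6.7 kcal/mol to the electronic barrier. In free energy, this second zero gives a barrier of 33.1 kcal/mol in free energy above the two partners' complex. The potential was built to copy ωB97M-V in def2-TZVPD.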